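`O=[S:5]1(=O)[CH2:2][CH:8]=[C:3](C(F)(F)F)[C@H:9]1c1ccccc1`

A: C2-S5 and C9-S5 have to break, both in the same step. C2-C8 rises to a double bond, C3-C9 rises to a double bond, and C8-C3 drops to a single bond.

B: What carries those atoms at the start?

A: The reactant `O=[S:5]1(=O)[CH2:2][CH:8]=[C:3](C(F)(F)F)[C@H:9]1c1ccccc1` is a five-membered ring of four carbons and one sulfur, with two oxygens on the sulfur. C2 is a methylene end and C8 has one hydrogen. C3 bears the trifluoromethyl group, and C9 bears the phenyl group and one hydrogen.

B: And what is left when both carbon-sulfur bonds are gone?

A: Sulfur dioxide, `O=S=O`, and a diene with the methylene at one end and the phenyl group at the other.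

B: Then where is the fork, if the list of bonds is the same on both paths?

A: In the geometry of the alkene around C3 and C9. The Z-alkene path runs `O=[S:5]1(=O)[CH2:2][CH:8]=[C:3](C(F)(F)F)[C@H:9]1c1ccccc1>>O=[S:5]=O.FC(F)(F)/[C:3]([CH:8]=[CH2:2])=[CH:9]\c1ccccc1`. The E-alkene path runs `O=[S:5]1(=O)[CH2:2][CH:8]=[C:3](C(F)(F)F)[C@@H:9]1c1ccccc1>>O=[S:5]=O.FC(F)(F)/[C:3]([CH:8]=[CH2:2])=[CH:9]/c1ccccc1`. The reactants drawn for the two paths are mirror images, but either enantiomer can take either path.

B: So the questions are plain. How far has C9-S5 come at each transition state? How high is each barrier, counted from the reactant? And how do the two transition states compare when they are set side by side?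

A: Start with the bonds, and with the measure for them. By bond order is meant the Wiberg bond order in the IAO basis, at B3LYP-D3(BJ)/def2-SVP. The carbon that carries the phenyl group is C9, and the bond to ask about is the one between that carbon and the sulfur. Take the Z-alkene path. C9-S5 has covered 60% of the way to its product bond order at the Z-alkene transition state.

B: And the same bond on the other path?

A: In the calculation, C9-S5 has covered 66% of the way to its product bond order at the E-alkene transition state.

B: Now the barriers. Both paths begin at the ring and pass through one transition state each. What is the convention for the energies?

A: Unless something else is named, an energy here is an electronic energy at ωB97M-V/def2-TZVP on geometries from B3LYP-D3(BJ)/def2-SVP in the gas phase, and a barrier is counted from the reactant at its lowest located minimum. With that settled, the calculation finds that from the E-alkene path to the Z-alkene path the barrier in electronic energy above the reactant at its lowest located minimum at ωB97M-V/def2-TZVP//B3LYP-D3(BJ)/def2-SVP in the gas phase goes down by 2.0 kcal/mol, from 34.4 kcal/mol to 32.4 kcal/mol.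

B: What is the verdict between the two paths?

A: The Z-alkene path is favoured over the E-alkene path, of the paths computed.

B: Then the transition states themselves. Put the bond to C9 side by side for the two.

A: Side by side, the share of its change in bond order that C9-S5 has made at the Z-alkene transition state, 60%, is smaller than that at the E-alkene transition state, 66%.

B: What about the synchronicity of the two breaking bonds?

A: Here the computed structures give this comparison: the synchronicity at the E-alkene transition state, 0.87, is smaller than that at the Z-alkene transition state, 0.93.

B: Where does each transition state stand along its path?

A: The transition state is central in both paths.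

B: And the pair of breaking bonds as a whole, with C2-S5 on its own?

A: For those two measures, the two paths are about the same in the mean share of their change in bond order that the two breaking bonds have made and the share of its change in bond order that C2-S5 has made, all at the transition state.

B: Now the reaction energies, from the ring to sulfur dioxide and the diene.

A: The calculation has the reaction energy in electronic energy between the separate, relaxed molecules of the two sides at ωB97M-V/def2-TZVP//B3LYP-D3(BJ)/def2-SVP in the gas phase on the E-alkene path, 15.7 kcal/mol, is lower than that on the Z-alkene path, 19.5 kcal/mol.

B: One last look: what do the barriers come to with the method that produced the geometries?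

A: For that method, the barrier in electronic energy above the reactant at its lowest located minimum at B3LYP-D3(BJ)/def2-SVP in the gas phase on the E-alkene path, 19.6 kcal/mol, is higher than that on the Z-alkene path, 18.5 kcal/mol.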